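The hydroxymethyl member: `OC[CH2:2]/[CH:1]=[CH:7]\[CH:3]=[CH:10]/[CH:6]=[CH2:5]>>OC/[CH:2]=[CH:1]/[CH:7]=[CH:3]\[CH:10]=[CH:6]/[CH3:5]`. The 4-fluorophenyl member: `Fc1ccc([CH2:2]/[CH:1]=[CH:7]\[CH:3]=[CH:10]/[CH:6]=[CH2:5])cc1>>Fc1ccc(/[CH:2]=[CH:1]/[CH:7]=[CH:3]\[CH:10]=[CH:6]/[CH3:5])cc1`. As drawn, from left to right, either reaction is a [1,7]-sigmatropic hydrogen shift.

Same in both, the hydroxymethyl member and the 4-fluorophenyl member alike: an open chain of seven carbons, running C2, C1, C7, C3, C10, C6, C5, with double bonds drawn at C1-C7, C3-C10 and C6-C5. C5 is a methylene end, and C2 is a saturated carbon that carries H2. The reaction takes H2 from one end of this chain to the other: the C2-H2 bond breaks and the C5-H2 bond forms. No carbon-carbon bond is cut. Along the chain, C2-C1, C7-C3 and C10-C6 each rises to a double bond, while C1-C7, C3-C10 and C6-C5 each drops to a single bond.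

The one thing changed is the group on C2. The hydroxymethyl member has a carbon bearing a hydroxyl group there, and the 4-fluorophenyl member has a benzene ring with fluorine opposite the point of attachment. Either group is bonded directly to a reacting atom, the carbon that gives up H2. Each product is an open-chain triene: C5 is now a methyl end, and C2 is a double-bond carbon still carrying its group.

The two barriers have the same kind of zero: the reactant at its lowest located minimum; both media use one set of geometries, optimised in the gas phase; no lower barrier is named where the two lie within 1.0 kcal/mol; every barrier below is an electronic energy at B3LYP-D3(BJ)/def2-SVP.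

For the hydroxymethyl member the barrier in the gas phase is 23.3 kcal/mol, for the 4-fluorophenyl member it is 18.2 kcal/mol; the 4-fluorophenyl member's is the lower by 5.1 kcal/mol.

The hydroxymethyl member comes to a barrier of 22.8 kcal/mol in a conductor-like polarizable continuum model of acetonitrile, the 4-fluorophenyl member to one of 18.9 kcal/mol: the two lie 3.9 kcal/mol apart, and the 4-fluorophenyl member has the lower barrier.

The barriers move by -0.5 kcal/mol for the hydroxymethyl member and by +0.7 kcal/mol for the 4-fluorophenyl member between the gas phase and the conductor-like model of acetonitrile; taken as the 4-fluorophenyl member's barrier less the hydroxymethyl member's, the gap is -5.1 kcal/mol in the gas phase and -3.9 kcal/mol in the conductor-like model of acetonitrile, a move of 1.2 kcal/mol.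

With 164 pairs of 66 reactions of this class counted, barriers move by 0.5 kcal/mol in the median, gaps by 0.1 kcal/mol, each taken without its sign; in eight of ten pairs the gap moves by 0.5 kcal/mol at most; 102 of the pairs have a gap that is called in the gas phase: in the conductor-like model of acetonitrile the order is kept in 95 of these, turned round in none and too close to call in 7; this pair is among those counted.

When a further pair of the class is taken up, carry the gap over from the gas phase to the conductor-like model of acetonitrile unchanged and allow 0.5 kcal/mol, which covers eight cases of ten; a barrier by itself moves by 0.5 kcal/mol in the median, at least twice as far as a gap (0.1 kcal/mol); how true the continuum model is lies outside these numbers.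

This pair's own move of the gap, 1.2 kcal/mol, lies beyond the 0.5 kcal/mol that covers eight cases of ten; the 4-fluorophenyl member has the lower barrier in the gas phase and in the conductor-like model of acetonitrile alike: the order holds.

How often such an estimate holds was counted on some computed cases of the class; for further cases it may hold less often.

Outside that comparison, on the same geometries, the more reliable ωB97M-V/def2-TZVP gives gas-phase barriers of 29.6 kcal/mol for the hydroxymethyl member and 25.2 kcal/mol for the 4-fluorophenyl member.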